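The ring in which the bonds change has five atoms, and the drawn reaction shows all of them: `C[C:3]#[N+:8][O-:4].C1COC([C:2]#[N:1])O1>>C[c:3]1[n:8][o:4][c:2](C2OCCO2)[n:1]1`. As drawn, from left to right, this step is a 1,3-dipolar cycloaddition of a nitrile oxide to a cyano group. Partner A is `C[C:3]#[N+:8][O-:4]`, which bears C3, O4 and N8, and partner B is `[N:1]#[C:2]C1OCCO1`, which bears N1 and C2.

Start with what the drawing tells us. In partner A, C3 carries a methyl group and is triply bonded to N8, which has a formal positive charge; N8 is joined to O4, which has a formal negative charge. In partner B, N1 and C2 make up the cyano group, and C2 also carries a ring of three carbons and two oxygens, attached through the carbon that lies between the oxygens. That second ring stays intact in the product.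

Two new bonds must form, C3-N1 and O4-C2, so the five-membered ring closes. The atoms C3 and N8 stay joined in the product, as do N8 and O4, and N1 and C2.

How long are the two new bonds at the saddle point? The optimised structure has 2.08 Å for C3-N1 and 2.14 Å for O4-C2 at the transition state. In the finished ring the calculation has C3-N1 at 1.38 Å at the product end of the path and O4-C2 at 1.33 Å.

Lengths alone leave open how far each bond has come, so bond orders are the next thing to read. The bond orders are of Wiberg's kind, in the IAO basis and the charges are IAO charges, at B3LYP-D3(BJ)/def2-SVP. The two new links appear as C3-N1 with a bond order of 0.29 at the transition state and O4-C2 with a bond order of 0.25. Which of them has come further? C3-N1 has covered 24% of the way to its product bond order, and O4-C2 has covered 21% of the way to its product bond order. C3-N1 and O4-C2 are about equally far along at the transition state, with a synchronicity of 0.94 at the transition state. Among the bonds already present in the partners, the calculation has N8-O4 with a bond order of 1.33 at the transition state, C3-N8 with a bond order of 2.15 and N1-C2 with a bond order of 2.60.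

Where does this point lie between the two ends of the path? On average the two forming bonds stand at 23% of their change in bond order. The transition state is early, and the path has a single stage.

Now for the energy. The level is B3LYP-D3(BJ)/def2-TZVP//B3LYP-D3(BJ)/def2-SVP in the gas phase, the energies are given in enthalpy and a barrier is counted from the separated molecules, unless something else is named. How high is the climb? The calculation gives an 11.7 kcal/mol barrier above the separated molecules, in enthalpy at B3LYP-D3(BJ)/def2-TZVP//B3LYP-D3(BJ)/def2-SVP in the gas phase.

What does it cost to bend each partner into shape? The electronic distortion energy of partner B at B3LYP-D3(BJ)/def2-SVP in the gas phase, 3.6 kcal/mol, is smaller than that of partner A, 21.9 kcal/mol. The 21.9 kcal/mol of electronic energy to distort partner A, the 3.6 kcal/mol of electronic energy to distort partner B and the electronic interaction energy of -16.3 kcal/mol between them add up to the barrier of 9.2 kcal/mol in electronic energy above the separated molecules at B3LYP-D3(BJ)/def2-SVP in the gas phase.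

Which partner gives electrons as the two meet? Partner A has given up 0.04 e of charge at the transition state, and partner B has taken up 0.04 e of charge at the transition state. On the orbital side, the gap from the HOMO of partner B to the LUMO of partner A at B3LYP-D3(BJ)/def2-SVP, 8.9 eV, is larger than the gap from the HOMO of partner A to the LUMO of partner B at B3LYP-D3(BJ)/def2-SVP, 7.0 eV.

Where does the step end? The finished ring lies at a reaction energy of -49.2 kcal/mol between the separate, relaxed molecules of the two sides, in enthalpy at B3LYP-D3(BJ)/def2-TZVP//B3LYP-D3(BJ)/def2-SVP in the gas phase.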